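What sits on the reacting atoms, read straight off the drawing: `FC(F)(F)[C:2]#[N+:7][O-:5].FC(F)[C:6](C(F)(F)F)=[O:3]>>FC(F)[C@@:6]1(C(F)(F)F)[O:5][N:7]=[C:2](C(F)(F)F)[O:3]1`. The nitrile oxide `[O-:5][N+:7]#[C:2]C(F)(F)F` brings three reacting atoms in a chain, C2, N7 and O5. C2 carries a trifluoromethyl group, its one substituent. N7 has no neighbours beyond C2 and O5. O5 is terminal and bears the formal minus charge, N7 the formal plus, and C2-N7 is drawn as a triple bond. The carbonyl partner `[O:3]=[C:6](C(F)F)C(F)(F)F` brings C6 and O3, joined by a double bond. C6 carries two groups, a trifluoromethyl group and a difluoromethyl group, and the carbon of the difluoromethyl group has one hydrogen on it. No hydrogen sits directly on C6, and O3 is terminal. So three fluorinated carbons stand next to the reacting atoms: one beside C2, two beside C6. Count of fluorines, for my own check: three on the nitrile oxide, five on the carbonyl partner, eight in all.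

The step drawn here, read from left to right, is a 1,3-dipolar cycloaddition of a nitrile oxide to a carbonyl group.

Now the bookkeeping. Two bonds form: C2-O3 and O5-C6. So the carbon end of the nitrile oxide takes the carbonyl oxygen, and its oxygen end takes the carbonyl carbon. No bond breaks outright. C2-N7 drops to a double bond, and O3-C6 drops to a single bond. O5 and N7 are joined by a single line on both sides of the arrow. The formal charges on N7 and O5 are gone in the drawn product.

The product `FC(F)[C@@:6]1(C(F)(F)F)[O:5][N:7]=[C:2](C(F)(F)F)[O:3]1` holds one five-membered ring, running C6, O5, N7, C2, O3 and back to C6. C6 there has four different neighbours: O5, O3 and its two fluorinated groups, and it is drawn with one configuration. C2 keeps its trifluoromethyl group and is now joined to N7 by a double bond and to O3 by a single bond. N7 sits between C2 and O5 in the ring. At the saddle point the reacting atoms form a ring of five atoms. Question to carry onto the path: how far have C2-O3 and O5-C6 come at that point?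

At B3LYP-D3(BJ)/def2-SVP in the gas phase: electronic energies, counted from the complex of the two partners; a bond's progress is the share made of its change in Wiberg bond order between the path's two ends. 14.4 kcal/mol is the barrier, -31.2 kcal/mol the reaction energy. The saddle point in numbers: C2-O3 1.97 Å (bond order 0.30) and O5-C6 2.11 Å (bond order 0.29). There the two forming bonds have come 29% of their way on the mean; in its class, 50 steps computed alike, the median is 30% and eight of ten lie between 27% and 31%: this step lies inside that span. Halved at the median of their reaction energies, -28.4 kcal/mol, these steps show a median of 29% at the saddle points of the more downhill half and of 31% in the other half: in this class the bonds have come less far at the saddle points of the more downhill steps; this step is of the more downhill half. Beside two other classes computed alike, from the most downhill on, each with its median reaction energy and the median of how far the bonds have come at its saddle points: 32 steps of the kind a 1,3-dipolar cycloaddition of a nitrile ylide to a nitrile: -57.0 kcal/mol, 23%; this step's own class, 50 steps: -28.4 kcal/mol, 30%; 160 steps of the kind a loss of dihydrogen from a five-membered ring (a 1,4-elimination across the ring): +9.0 kcal/mol, 46%. In this step's class the bonds have come within 3 points of the class's median in eight of ten or more of the steps: so much to allow for on a next step of the class; less far the more downhill that next step is. On the same geometries the more reliable ωB97M-V/def2-TZVP gives this step a reaction energy of -39.9 kcal/mol. At ωB97M-V/def2-TZVP the median reaction energy for this step's class would be about -38 kcal/mol in place of -28.4 kcal/mol.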